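`C[C@H](Cl)[CH:4]=[O+:6][BH3-:1]`

Which of the bonds around B1, H1, C4 and O6 have to be made and broken in `C[C@H](Cl)[CH:4]=[O+:6][BH3-:1]>>C[C@H](Cl)[CH2:4][O:6][BH2:1]`?

As drawn, from left to right, this step is a hydride shift from boron to carbon in the Lewis adduct of a borane and a carbonyl compound.

H1-C4 is the new bond on the product side, and B1-H1 is the bond that is gone. On the left H1 is one of three hydrogens on B1; on the right it is one of two hydrogens on C4.

What is the molecule on the left? It is a single species in which B1 is attached to O6 of a carbonyl group, with C4 as the carbonyl carbon. Formal charges are drawn on this pair: plus on O6 and minus on B1.

What is the molecule on the right? It is again a single species, with no formal charge on any atom. C4-O6 drops to a single bond, C4 is a methylene carbon, and B1 carries two hydrogens.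

What sits beside the reacting carbon? C4 is attached to a stereocentre that bears a chlorine atom and a methyl group.

In this class one molecule becomes another; everything here is at B3LYP-D3(BJ)/def2-SVP in the gas phase, the geometries and harmonic frequencies too; both reaction energies are taken between the reactant and the product, each at its lowest located minimum, the reactant side's energy being taken off the product side's; 298.15 K, every species an ideal gas at 1 atm. A correction of +3.3 kcal/mol leads from this step's reaction energy of -42.2 kcal/mol in electronic energy to -38.9 kcal/mol in free energy. By itself the entropy term is +0.9 kcal/mol: no molecule is gained or lost, so little free motion is traded for vibration or back; the remaining +2.4 kcal/mol of the correction comes from zero-point energy and thermal enthalpy. Over 14,077 computed steps of every class in which one molecule becomes another (up to 26 non-hydrogen atoms), 0.0 kcal/mol is the median correction, and from -1.7 kcal/mol to +2.8 kcal/mol lie four in five; where no class is known, nothing is added to the electronic reaction energy; keep a margin of 2.8 kcal/mol. Counting this class alone, 253 steps give a median correction of +2.8 kcal/mol, four in five between +1.7 kcal/mol and +3.7 kcal/mol; this step's own correction lies inside that range. For a further step of the class: add 2.8 kcal/mol to its electronic reaction energy to obtain the one in free energy; margin 1.1 kcal/mol, that range's farthest reach from its median; both margins are on the correction between the two kinds of energy, neither on the level's own error. Worked on this step, the rule by the count of molecules keeps -42.2 kcal/mol; computed: -38.9 kcal/mol; 3.3 kcal/mol apart, outside the count's margin of 2.8 kcal/mol. The class's rule, worked likewise: -42.2 kcal/mol plus 2.8 kcal/mol gives -39.4 kcal/mol, 0.5 kcal/mol from the computed -38.9 kcal/mol, inside the class's margin of 1.1 kcal/mol; of the two the class's rule lands nearer.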